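The question is which bonds change when the two molecules below react, and what barrier the step carries. In the furan `Cl[c:5]1o[cH:1][cH:9][cH:8]1`, chlorine sits on C5, directly beside the ring oxygen, and C1, on the other side of that oxygen, carries a hydrogen. In the alkene `COC(=O)[C:4](F)=[CH2:6]`, fluorine and the methoxycarbonyl group both sit on C4, and its partner C6 is a methylene end. Written as one line, the reaction is `Cl[c:5]1o[cH:1][cH:9][cH:8]1.COC(=O)[C:4](F)=[CH2:6]>>COC(=O)[C@@:4]1(F)[C@@:5]2(Cl)O[C@H:1]([CH:9]=[CH:8]2)[CH2:6]1`. The step drawn here, read from left to right, is a Diels-Alder reaction. Two bonds form: C5-C4 joins the chlorine-bearing carbon to the fluorine-bearing carbon, and C1-C6 joins the furan's other oxygen-bound carbon to the methylene end. C4-C6, C5-C8 and C9-C1 each drop to a single bond, and C8-C9 rises to a double bond. New in the product is a six-membered carbon ring, bridged across C5 and C1 by the former ring oxygen. C5 now bears chlorine and that oxygen, C4 bears fluorine and the ester group, C1 bears hydrogen and the oxygen, and C6 bears two hydrogens. In this class two molecules meet at the saddle point; its barriers here are measured from the separated molecules, at B3LYP-D3(BJ)/def2-SVP, gas phase, on that level's own geometries and harmonic frequencies. A barrier with zero-point energy is the electronic barrier plus the change in the energy that vibrations retain at absolute zero. This step's barrier is 14.4 kcal/mol in electronic energy and 15.5 kcal/mol with zero-point energy: a correction of +1.1 kcal/mol. In the 3,922 steps counted for this class the median correction is +1.7 kcal/mol, four in five from +1.3 kcal/mol to +2.1 kcal/mol; this step's correction lies under that range. To estimate a further step of this class, add 1.7 kcal/mol to its electronic barrier and expect to be within 0.4 kcal/mol, as for at least four in five counted steps. Applied here the rule yields 16.1 kcal/mol, the calculation 15.5 kcal/mol; that leaves 0.6 kcal/mol, which is outside the margin.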